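Which bonds between which labelled atoms have to be made and broken in `CC(C)/[N:4]=[C:6](\C)[N-:5][N+:3]#[C:1]c1ccccc1Cl>>CC(C)[n:4]1[c:6](C)[n:5][n:3][c:1]1-c1ccccc1Cl`, and what barrier does this step have?

As drawn, from left to right, this step is a ring closure of an N-imidoyl nitrile imine to a 4H-1,2,4-triazole.

The bond to be made is C1-N4, and the reactant and the product are isomers. The reactant is an open chain that carries a pair of formal charges on two bonded nitrogens: N3 is positive and N5 is negative. N3 is joined to C1 by a triple bond. C1 bears a phenyl ring with a chlorine at the position ortho to C1. N5 is joined by a single bond to C6, which bears a methyl group. C6 is joined to N4 by a double bond, and N4 bears an isopropyl group. The reacting atoms run in the order C1, N3, N5, C6, N4, and C1 and N4 are the two ends of this chain. In the reactant, C1 has two neighbours, N3 and the aryl carbon, and N4 also has two, C6 and the isopropyl carbon. The new bond joins these two ends and closes a five-membered ring of C1, N3, N5, C6 and N4. Written with localised bonds, the product shows these changes: C6-N4 drops to a single bond, N5-C6 rises to a double bond, and C1-N3 drops to a double bond. In the ring, N4 bears the isopropyl group, C6 the methyl group and C1 the chlorophenyl group, while N3 and N5 are neutral ring nitrogens.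

The two barriers are taken from the reactant at its lowest located minimum; one level serves throughout, B3LYP-D3(BJ)/def2-SVP, for geometries and harmonic frequencies too; free energies are for an ideal gas at 1 atm, 298.15 K; in this class one molecule passes through the saddle point. Three terms lead from the electronic barrier to the free energy of activation: zero-point energy, thermal enthalpy, and minus the temperature times the entropy, each as a change. This step shows 5.0 kcal/mol as electronic barrier and 5.8 kcal/mol in free energy, hence a correction of +0.8 kcal/mol. By itself the entropy term is +1.7 kcal/mol: on one molecule's way to the saddle point, translation and nearly all rotation stay as they were. 65 of this class's steps give a median correction of +0.6 kcal/mol; their middle four fifths span 0.0 kcal/mol to +1.2 kcal/mol; the step told here lies inside that range. With only the electronic barrier of a further step in hand: add 0.6 kcal/mol, keep 0.6 kcal/mol as margin; at least four of five counted steps lay inside. 5.0 kcal/mol plus 0.6 kcal/mol makes 5.6 kcal/mol; computed: 5.8 kcal/mol; the gap, 0.2 kcal/mol, lies inside the margin.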